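Look at the open chain `C/[CH:9]=[C:1](C)\[N:3]=[C:2](\N)O` and note what sits on each reacting atom. C9 carries a hydrogen and a methyl group. C1 carries a methyl group and is joined to N3. C2, at the other end of the chain, carries an amino group and a hydroxyl group. The product is `C[CH:9]1[C:2](N)(O)[N:3]=[C:1]1C`, so the two ends of the chain are joined into a ring of four atoms. What has to happen to the bonds? C2-C9 forms. C1-C9 drops to a single bond, C1-N3 rises to a double bond, and C2-N3 drops to a single bond.

What would you say from the structures alone? The forecaster reasoned that four electrons shift along the chain in a single motion, and it expected one transition state with no intermediate. The forecaster argued that the open conjugated chain is traded for a small ring, so the closure should cost energy. The forecaster inferred that the transition state should lie late. The forecaster thought that the amino and hydroxyl groups stabilise C2 in the open form, and it expected that help to be gone in the ring. It reasoned that the barrier should exceed that of a plain hydrocarbon chain closing in the same way.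

Now walk along the path with me. Two conventions come at the start: the bond orders are of Wiberg's kind, in the IAO basis, and energies are given in electronic energy at B3LYP-D3(BJ)/def2-SVP in the gas phase, unless something else is named, and a barrier is counted from the minimum at the reactant end of the path.

On the shape of the path: the blind forecast that the path would run in one stage holds: the path runs in one stage.

Keep your eye on the gap between the two ends of the chain. On the way up, 23% into the stretch of the path in which the bonds change, the electronic energy at B3LYP-D3(BJ)/def2-SVP in the gas phase stands at 48.0 kcal/mol above the minimum at the reactant end of the path; C2-C9 is 2.33 Å long (bond order 0.20).

How high is the top? The calculation gives a barrier of 52.1 kcal/mol in electronic energy above the minimum at the reactant end of the path at B3LYP-D3(BJ)/def2-SVP in the gas phase. Beside it, for the same geometries, the calculation gives a barrier of 51.9 kcal/mol in electronic energy above the minimum at the reactant end of the path at ωB97M-V/def2-TZVP//B3LYP-D3(BJ)/def2-SVP in the gas phase. On the height: the blind forecast of 45.0 kcal/mol for the barrier in electronic energy above the minimum at the reactant end of the path at B3LYP-D3(BJ)/def2-SVP in the gas phase came out 7.1 kcal/mol too low.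

Where does the top lie along the bond changes? The calculation finds that the transition state comes at 43% of the stretch of the path in which the bonds change. For the new bond itself, C2-C9 is half changed at 47% of that stretch. On the position: the blind forecast that the transition state would be late does not hold: judged by how far the bond changes have come, the transition state is central.

Now go past the top and look at the same pair of atoms again, on the product side of the path. There, 74% into the stretch of the path in which the bonds change, the electronic energy at B3LYP-D3(BJ)/def2-SVP in the gas phase stands at 42.7 kcal/mol above the minimum at the reactant end of the path; C2-C9 is 1.87 Å long (bond order 0.74).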